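Which bonds have to be made and which have to be broken to get from the two molecules on the left to the ring on the right in `Clc1ccccc1[C:1]#[N+:6][O-:4].[CH:2]#[CH:8]>>Clc1ccccc1-[c:1]1[n:6][o:4][cH:8][cH:2]1`?

C1-C2 and O4-C8 are the two bonds to make. The step drawn here, read from left to right, is a 1,3-dipolar cycloaddition of a nitrile oxide to an alkyne. Start with the left side, where the first molecule carries a chlorine-bearing benzene ring, with the chlorine on the ring carbon next to the one bonded to C1. C1 is joined to N6 by a triple bond, and N6 is joined to O4 by a single bond; as drawn, N6 has a positive formal charge and O4 a negative one. The second molecule is ethyne, in which C2 and C8 share a triple bond and each carries one hydrogen. On the right stands one molecule, an isoxazole, whose five-membered ring runs C1, N6, O4, C8, C2 and is drawn with no formal charges. No pair of bonded atoms comes apart entirely. Instead, C1-N6 drops to a double bond, and C2-C8 drops to a double bond. C1 keeps no hydrogen because it never had one, whereas C2 and C8 are the two ring carbons that bear hydrogen.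

The energies are electronic, in the gas phase; reaction energies are differences between the separate, relaxed molecules of the two sides; one set of geometries, optimised at B3LYP-D3(BJ)/def2-SVP, serves both levels. This step's reaction energy reads -81.5 kcal/mol at B3LYP-D3(BJ)/def2-SVP and -84.4 kcal/mol at ωB97M-V/def2-TZVP; that is a shift of -2.9 kcal/mol. For this class (373 counted steps), the median shift is -3.5 kcal/mol, with eight of ten between -4.6 kcal/mol and -2.2 kcal/mol; this step, one of those counted, lies inside that span. With a further step of this class in hand, take 3.5 kcal/mol off the value at B3LYP-D3(BJ)/def2-SVP, and the result estimates that step's reaction energy at ωB97M-V/def2-TZVP, usually to within 1.3 kcal/mol (how far that span reaches from its median); the margin tells how well the one level can stand in for the other in this class, not how accurate either is. This step by the rule: -81.5 kcal/mol less 3.5 kcal/mol comes to -85.0 kcal/mol; the calculation at ωB97M-V/def2-TZVP has -84.4 kcal/mol; the difference, 0.6 kcal/mol, is inside the margin; without the median shift the two values lie 2.9 kcal/mol apart.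

How often such an estimate holds was counted on some computed cases of the class; for further cases it may hold less often.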